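At the reactant end of the path stand two separate molecules, and the change under discussion is drawn as `C/[CH:3]=[N+:6](/C)[O-:9].C/[CH:7]=[CH:8]/C>>C[C@H:3]1[N:6](C)[O:9][C@H:8](C)[C@H:7]1C`. The step drawn here, read from left to right, is a 1,3-dipolar cycloaddition of a nitrone to an alkene. In the nitrone, C3 carries one hydrogen and one methyl group and is joined by a double bond to N6. N6 bears a second methyl group and a formal positive charge, and O9, bonded to N6 alone, bears a formal negative charge. In the alkene, C7 and C8 are joined by a double bond, and each carries one hydrogen and one methyl group. Reading the two sides of the drawing against each other, two bonds form: C3-C7 and O9-C8. C3-N6 drops to a single bond. C7-C8 drops to a single bond as well. N6-O9 is drawn as a single bond on both sides. The drawn product has a ring of five atoms, C3, N6, O9, C8 and C7, and it carries no formal charges; each of C3, C7 and C8 now holds one hydrogen, one methyl group and two ring bonds.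

What the drawing leaves open is how the energy runs between the two ends of the path and where its summit lies. Two conventions apply to everything that comes next. Bond orders are Wiberg bond orders in the IAO basis and charges are IAO charges. Further, unless something else is named, an energy here is an electronic energy at B3LYP-D3(BJ)/def2-SVP in the gas phase and a barrier is counted from the complex of the two partners.

The atoms to watch are the two pairs joined by the new bonds, C3 with C7 and O9 with C8: 1% of the way along the stretch of the path in which the bonds change, the electronic energy at B3LYP-D3(BJ)/def2-SVP in the gas phase lies 8.8 kcal/mol above the complex of the two partners; C3-C7 measures 2.78 Å (bond order 0.05), O9-C8 measures 2.55 Å (0.06). Where along this stretch does the transition state lie? The transition state comes at 47% of the stretch of the path in which the bonds change. How high does it stand? The calculation gives a barrier of 21.1 kcal/mol in electronic energy above the complex of the two partners at B3LYP-D3(BJ)/def2-SVP in the gas phase. Beside it stands a barrier of 25.3 kcal/mol in electronic energy above the complex of the two partners at ωB97M-V/def2-TZVP//B3LYP-D3(BJ)/def2-SVP in the gas phase. How far have the two forming bonds come in bond order at that point? The two forming bonds have made 38% of their change in bond order at the transition state, on average: by that measure (under 40% early, over 60% late) it is early; where it lies on the way, in per cent of the stretch, is another measure. Along the path the bonds change in one stage.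

The pair to read again is C3-C7 and O9-C8: 74% of the way along the stretch of the path in which the bonds change, the electronic energy at B3LYP-D3(BJ)/def2-SVP in the gas phase lies 9.7 kcal/mol above the complex of the two partners; C3-C7 measures 1.88 Å (bond order 0.76), O9-C8 measures 1.86 Å (0.66). At 74% of that stretch the path is not yet at its end: the energy there lies 30.1 kcal/mol above the minimum at the product end of the path. The whole step has a reaction energy of -20.4 kcal/mol in electronic energy between the minima at the two ends of the path at B3LYP-D3(BJ)/def2-SVP in the gas phase.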